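Two reactions stand side by side: `C[C:5](C)=[NH:10].N[CH:7](N)O>>C[C:5](C)([NH2:10])[C:7](N)(N)O` is the first reaction and `C[CH:11](C)[C:1](=O)CN.[CH2:2]=[CH2:3]>>C[CH:11](C)[CH2:2][CH2:3][C:1](=O)CN` the second reaction. When an imine takes up a carbon-hydrogen bond of a diaminomethanol, and a ketone takes ethene into one of its carbon-carbon bonds, which of the two barriers stands higher in electronic energy, and how close do the two lie in free energy?

The first reaction starts from a small imine. Its central carbon, C5, carries two methyl groups and a double bond to the nitrogen N10, and N10 bears one hydrogen. The partner is built around a single carbon: C7 carries two amino groups, a hydroxyl group and the hydrogen H7. The imine counts four heavy atoms, and so does the partner. No ring stands anywhere in the drawing.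

Four bonds change in the first reaction. C7-H7 breaks, and H7 ends on the nitrogen: H7-N10 forms. C7-C5 forms, a new carbon-carbon bond. C5-N10 drops to a single bond. At the transition state the reacting atoms C5, N10, H7 and C7 form a ring of four atoms. In the product C5 carries four single bonds: to its two methyl groups, to N10 and to C7. N10 has become an amino group, and C7 has kept its two amino groups and its hydroxyl group. The imine group is gone, and the product holds three amino groups and one hydroxyl group on two neighbouring carbons.

The second reaction starts from a ketone. Its carbonyl carbon, C1, is joined on one side to an aminomethyl group and on the other to C11, a carbon that bears two methyl groups and one hydrogen. The partner is ethene, two methylene ends, C2 and C3, joined by a double bond. The ketone counts seven heavy atoms and ethene two.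

Four bonds change in the second reaction as well. C11-C1 breaks, a carbon-carbon bond of the ketone. C11-C2 forms and C3-C1 forms. C3-C2 drops to a single bond. At the transition state the reacting atoms C11, C1, C3 and C2 form a ring of four atoms. The drawn chain of the product runs from C11 through C2 and C3 to C1. The carbonyl oxygen and the aminomethyl group stay on C1, and the two methyl groups stay on C11. The product is again a ketone, and the two carbons of ethene now stand inside its chain.

The two drawings share a plan. Each reaction forms two bonds, breaks one and turns a double bond into a single bond, and each ends with a new carbon-carbon bond. They part in what these bonds join. The double bond that gives way links carbon to nitrogen in the first reaction and carbon to carbon in the second reaction. The bond that breaks links carbon to hydrogen in the first reaction and carbon to carbon in the second reaction.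

The hydrogens sit in different places too. In the first reaction they stand on the methyl groups, the amino groups, the hydroxyl group, the imine nitrogen and the carbon that bears the two amino groups, and one of them changes its atom. In the second reaction they stand on the methyl groups, the branching carbon, the aminomethyl group and the methylene ends of ethene, and each stays on the atom that carries it.

Across the two drawings, one or more of the bonds that form or break in the first reaction end at a hydrogen atom, in the second reaction none does; both start from two molecules and end as one; the two are paired because their electronic barriers lie within 5.0 kcal/mol, their heavy atoms within three, they share no molecule and are not of one class.

The level is ωB97M-V/def2-TZVP on geometries from B3LYP-D3(BJ)/def2-SVP in the gas phase throughout; each barrier is counted from the separated molecules. A frequency calculation at B3LYP-D3(BJ)/def2-SVP gives the zero-point and thermal terms; the temperature is 298.15 K.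

From electronic energy to free energy, the first reaction's barrier in kcal/mol reads 82.2 (electronic energy), 79.5 (zero-point energy added), 79.3 (enthalpy), 91.8 (free energy, harmonic, 1 atm), 90.3 (free energy, low modes after Grimme, 1 M).

The second reaction's barrier in kcal/mol: electronic energy 78.9; with zero-point energy 79.9; enthalpy 78.8; free energy (harmonic, 1 atm) 91.9; free energy (low modes after Grimme, 1 M) 89.6.

At 298.15 K a move of the standard state from 1 atm to 1 M takes 1.9 kcal/mol (RT ln 24.46) off both free-energy barriers: two molecules become one saddle point in each reaction. The low modes' treatment after Grimme moves the first reaction's barrier by about +0.4 and the second's by about -0.3 kcal/mol in the last step, apart from the standard state.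

In electronic energy the first reaction's barrier is the higher by 3.3 kcal/mol; in free energy (low modes after Grimme, 1 M) the two lie within 1.0 kcal/mol of each other: the gap has closed to within that mark.

Step by step, the first reaction's barrier less the second's changes by -3.7 with zero-point energy, by +0.9 on the way to enthalpy, by -0.6 on the way to free energy and by +0.8 kcal/mol in the last step: together -2.6 kcal/mol, from +3.3 kcal/mol in electronic energy to +0.7 kcal/mol in free energy (low modes after Grimme, 1 M); a plus raises the first reaction's barrier against the second's.

The largest of the four parts is that of zero-point energy; in 57 of every 100 pairs of this kind (a hydrogen at the changing bonds in one reaction alone; both from two molecules to one) chosen as this one is, computed alike, in which one step leads at all, the same step leads; zero-point energy and the step to enthalpy pull against each other.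

Zero-point energy shifts the first reaction's barrier by -2.7 and the second reaction's by +1.0 kcal/mol; the lower of the two steps is the first reaction's.

In the drawing, C7-H7 sits on the carbon that also bears the two amino groups and the hydroxyl group of the diaminomethanol.

As drawn, the first reaction starts with thirteen bonds to hydrogen, the second with fifteen.

Above 2,500 cm-1 the first reaction has thirteen modes in the two separate molecules and twelve at the saddle point, the second fifteen and fifteen; in both the first count equals the number of bonds to hydrogen atoms; in the first reaction one bond to hydrogen breaks, C7-H7, and one such mode is missing at the saddle point; in the second reaction none breaks and none is missing.

Of the two zero-point steps the modes above 2,500 cm-1 give -4.4 in the first reaction and +0.2 kcal/mol in the second, the lower in the first reaction; all other modes together give +1.7 in the first and +0.8 kcal/mol in the second.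

As in 67 of 100 pairs of this kind, the reaction with a hydrogen among the atoms whose bonds form or break has the lower zero-point step; this share is counted over all pairs of the kind, and asks only which zero-point step is the lower.

Stretches of bonds to hydrogen make up the modes above 2,500 cm-1; the first reaction's saddle point has one such stretch fewer than the two separate molecules, that of the bond to hydrogen that breaks, and that stretch's zero-point energy comes off the barrier; the modes above 2,500 cm-1 put 4.6 kcal/mol between the two zero-point steps, and all other modes together close 0.9 kcal/mol of that gap again.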